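Which bonds change between the labelled atoms in `FC(F)(F)c1ccc([C:5]#[CH:9])cc1.C[B:6](C)[Cl:4]>>C[B:6](C)/[C:5](c1ccc(C(F)(F)F)cc1)=[CH:9]\[Cl:4]`, and what barrier does this step have?

The alkyne `[CH:9]#[C:5]c1ccc(C(F)(F)F)cc1` carries a benzene ring on C5, and that ring bears a trifluoromethyl group para to the alkyne. C9, the other alkyne carbon, is the terminal one and bears one hydrogen. The boron partner `C[B:6](C)[Cl:4]` has B6 bonded to two methyl groups and to Cl4, which gives B6 three substituents in all. The step drawn here, read from left to right, is a haloboration of an alkyne, boron and the halogen adding to one side over four centres.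

The four reacting atoms are C5, C9, B6 and Cl4, and of these B6 and Cl4 are neighbours in one starting molecule, C5 and C9 in the other. C5-B6 is a new bond, joining the ring-bearing alkyne carbon to boron. C9-Cl4 is a new bond, joining the terminal carbon to chlorine. B6-Cl4 breaks. C5-C9, drawn as a triple bond in the alkyne, is drawn as a double bond in the product. Two bonds form and one breaks, and each alkyne carbon takes one new partner. In the product `C[B:6](C)/[C:5](=[CH:9]\[Cl:4])c1ccc(C(F)(F)F)cc1`, C5 bears B6 and the ring, C9 bears Cl4 and a hydrogen, and, as drawn, B6 and Cl4 stand on the same side of the new carbon-carbon double bond. B6 now has three carbon substituents in place of two carbons and a chlorine.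

Electronic energies in the gas phase, barriers from the separated molecules; both levels on geometries from B3LYP-D3(BJ)/def2-SVP. -8.7 kcal/mol: by so much this step's barrier moves from B3LYP/def2-SVP, 28.1 kcal/mol, to B3LYP-D3(BJ)/def2-SVP, 19.4 kcal/mol. Eight of ten of the 53 steps of its class computed alike show a move between -10.4 kcal/mol and -6.1 kcal/mol, with a median of -8.0 kcal/mol: this step lies inside that span. The barrier at B3LYP-D3(BJ)/def2-SVP of a next step computed alike is estimated by its barrier at B3LYP/def2-SVP with the class's median added, give or take 2.4 kcal/mol: eight of ten or more of the counted steps lay inside. Taken as it is, this step's barrier at B3LYP/def2-SVP misses the one at B3LYP-D3(BJ)/def2-SVP by 8.7 kcal/mol; the sum with the median, 20.1 kcal/mol, is 0.7 kcal/mol off, within the allowance. This step belongs to the 53 steps counted.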